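`COC(OC)[C@H:8]1[C:7](OC)=[C:4](OC)[C:3]1=O`

Start with who sits where. C3 is the carbonyl carbon of a four-membered ring, and its ring neighbours are C4 and C8. C4 and C7 each carry a methoxy group and are joined by the ring double bond. C8 carries one hydrogen and a dimethoxymethyl group, and it is drawn as a stereocentre. So the single bond C3-C8 links the carbonyl carbon to the one ring carbon that has a hydrogen on it. The step as drawn: `COC(OC)[C@H:8]1[C:7](OC)=[C:4](OC)[C:3]1=O>>COC(OC)/[CH:8]=[C:7](/OC)[C:4](OC)=[C:3]=O`.

The step drawn here, read from left to right, is an electrocyclic ring opening of a cyclobutenone to a vinylketene.

Bookkeeping from the drawing: C3-C8 breaks. C3-C4 rises to a double bond, C7-C8 rises to a double bond, and C4-C7 drops to a single bond. On the right the ring is gone, C3 holds its oxygen and C4 in a cumulated chain, and the stereocentre at C8 has disappeared. The methoxy groups and the dimethoxymethyl group stay on the carbons that carried them.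

The saddle point and the minima on both sides were optimised at B3LYP-D3(BJ)/def2-SVP in the gas phase, and every other level here is a single point on those geometries. Questions for these notes: how high is the barrier at the geometry's own level? What does each of the other levels give on the same structures? And how far does each of them stand from the geometry's own level?

What follows is electronic energy at B3LYP-D3(BJ)/def2-SVP in the gas phase wherever nothing else is named, with each barrier counted from the reactant at its lowest located minimum. The calculation finds a 30.3 kcal/mol barrier in electronic energy above the reactant at its lowest located minimum at B3LYP-D3(BJ)/def2-SVP in the gas phase for opening the ring at C3-C8. The first single point on these structures returns a 32.0 kcal/mol barrier in electronic energy above the reactant at its lowest located minimum at B3LYP/def2-SVP//B3LYP-D3(BJ)/def2-SVP in the gas phase. The second one yields a 28.1 kcal/mol barrier in electronic energy above the reactant at its lowest located minimum at B3LYP-D3(BJ)/def2-TZVP//B3LYP-D3(BJ)/def2-SVP in the gas phase. The third single point returns a 35.5 kcal/mol barrier in electronic energy above the reactant at its lowest located minimum at ωB97X-D/6-311+G(d,p)//B3LYP-D3(BJ)/def2-SVP in the gas phase.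

Now the two ends of the step, in the same order of levels. The step carries a reaction energy in electronic energy between the separate, relaxed molecules of the two sides at B3LYP-D3(BJ)/def2-SVP in the gas phase that comes to 14.7 kcal/mol. The first single point assigns it a reaction energy in electronic energy between the separate, relaxed molecules of the two sides at B3LYP/def2-SVP//B3LYP-D3(BJ)/def2-SVP in the gas phase that comes to 15.3 kcal/mol. The second assigns it a reaction energy in electronic energy between the separate, relaxed molecules of the two sides at B3LYP-D3(BJ)/def2-TZVP//B3LYP-D3(BJ)/def2-SVP in the gas phase that comes to 12.2 kcal/mol. The third assigns it a reaction energy in electronic energy between the separate, relaxed molecules of the two sides at ωB97X-D/6-311+G(d,p)//B3LYP-D3(BJ)/def2-SVP in the gas phase that comes to 17.7 kcal/mol.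

Last, the shifts in the barrier, again in that order. Dispersion term to begin with: at B3LYP-D3(BJ)/def2-SVP, in electronic energy, the D3(BJ) dispersion term lowers the barrier, counted from the reactant at its lowest located minimum, by 1.7 kcal/mol. For the change of basis set, going from B3LYP-D3(BJ)/def2-SVP to B3LYP-D3(BJ)/def2-TZVP//B3LYP-D3(BJ)/def2-SVP, in electronic energy in the gas phase, lowers the barrier, counted from the reactant at its lowest located minimum, by 2.2 kcal/mol. And for the third single point, going from B3LYP-D3(BJ)/def2-SVP to ωB97X-D/6-311+G(d,p)//B3LYP-D3(BJ)/def2-SVP, in electronic energy in the gas phase, raises the barrier, counted from the reactant at its lowest located minimum, by 5.2 kcal/mol.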